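Note to self, barrier bookkeeping for one saddle point. Bonds in play in `O=[C:7]1[C@H:5]2[CH:8]=[C:9](Cl)[C@@H:1]([O:3]1)[CH:11]=[C:10]2c1cccs1>>O=[C:7]=[O:3].Cl[c:9]1[cH:8][cH:5][c:10](-c2cccs2)[cH:11][cH:1]1`: C5-C7 and C1-O3 break, and no pair of atoms gets a new bond. The carbon ring of the reactant has six members, and a lactone bridge closes over it. C7 and O3 belong to that bridge, and they leave with the carbonyl oxygen as carbon dioxide. O3-C7 rises to a double bond. C5-C8, C5-C10, C9-C1 and C1-C11 gain double-bond character as the ring turns into a benzene ring. C8-C9 and C10-C11 are drawn double in the reactant and end up as ring bonds of the product, which carries chlorine on C9 and the thiophene ring on C10. As drawn, from left to right, this step is a retro-Diels-Alder loss of carbon dioxide from the bicyclic adduct of a 2-pyrone and an alkyne.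

Which number do I write down as the barrier of this saddle point? How far does it move from one kind of energy to the next? And how far with the method, on identical geometries?

For these notes, energies are given in electronic energy at ωB97M-V/def2-TZVP//B3LYP-D3(BJ)/def2-SVP in the gas phase, unless something else is named, and a barrier is counted from the reactant at its lowest located minimum. Start from the bare electronic energy: the calculation finds a barrier in electronic energy above the reactant at its lowest located minimum at ωB97M-V/def2-TZVP//B3LYP-D3(BJ)/def2-SVP in the gas phase that comes to 20.2 kcal/mol. With zero-point energy included, the step has a barrier in electronic energy with zero-point energy above the reactant at its lowest located minimum at ωB97M-V/def2-TZVP//B3LYP-D3(BJ)/def2-SVP in the gas phase that comes to 18.4 kcal/mol. As a shift, going from electronic energy to electronic energy with zero-point energy at B3LYP-D3(BJ)/def2-SVP in the gas phase lowers the barrier, counted from the reactant at its lowest located minimum, by 1.8 kcal/mol.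

The enthalpy of activation is the difference in enthalpy between the saddle point and the reactant: the electronic difference plus the zero-point and thermal contributions of vibration, rotation and translation. For enthalpy, my entry is a barrier in enthalpy above the reactant at its lowest located minimum at ωB97M-V/def2-TZVP//B3LYP-D3(BJ)/def2-SVP in the gas phase that comes to 18.5 kcal/mol. As a shift again, going from electronic energy to enthalpy at B3LYP-D3(BJ)/def2-SVP in the gas phase lowers the barrier, counted from the reactant at its lowest located minimum, by 1.7 kcal/mol.

Free energy comes next, with the step at a barrier in free energy (harmonic, 1 atm) above the reactant at its lowest located minimum at ωB97M-V/def2-TZVP//B3LYP-D3(BJ)/def2-SVP in the gas phase that comes to 18.3 kcal/mol. Written as a shift, going from electronic energy to free energy (harmonic, 1 atm) at B3LYP-D3(BJ)/def2-SVP in the gas phase lowers the barrier, counted from the reactant at its lowest located minimum, by 1.9 kcal/mol. Low modes treated after Grimme give a barrier in free energy (low modes after Grimme, 1 atm) above the reactant at its lowest located minimum at ωB97M-V/def2-TZVP//B3LYP-D3(BJ)/def2-SVP in the gas phase that comes to 18.3 kcal/mol. The change of standard state gives a barrier in free energy (harmonic, 1 M) above the reactant at its lowest located minimum at ωB97M-V/def2-TZVP//B3LYP-D3(BJ)/def2-SVP in the gas phase that comes to 18.3 kcal/mol. With both, the entry is a barrier in free energy (low modes after Grimme, 1 M) above the reactant at its lowest located minimum at ωB97M-V/def2-TZVP//B3LYP-D3(BJ)/def2-SVP in the gas phase that comes to 18.3 kcal/mol.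

Now the method. Keeping the structures of the saddle point and of the minima on both sides as B3LYP-D3(BJ)/def2-SVP gave them, the barrier in electronic energy above the reactant at its lowest located minimum in the gas phase is 15.2 kcal/mol at B3LYP-D3(BJ)/def2-SVP, 13.3 kcal/mol at B3LYP-D3(BJ)/def2-TZVP, 20.7 kcal/mol at M06-2X/6-311+G(d,p), 20.8 kcal/mol at ωB97X-D/def2-SVP and 20.2 kcal/mol at ωB97M-V/def2-TZVP. Written as shifts, in electronic energy in the gas phase, the change from B3LYP-D3(BJ)/def2-SVP to B3LYP-D3(BJ)/def2-TZVP//B3LYP-D3(BJ)/def2-SVP lowers the barrier, counted from the reactant at its lowest located minimum, by 1.9 kcal/mol. Next, in electronic energy in the gas phase, the change from B3LYP-D3(BJ)/def2-SVP to M06-2X/6-311+G(d,p)//B3LYP-D3(BJ)/def2-SVP raises the barrier, counted from the reactant at its lowest located minimum, by 5.5 kcal/mol. Then, in electronic energy in the gas phase, the change from B3LYP-D3(BJ)/def2-SVP to ωB97X-D/def2-SVP//B3LYP-D3(BJ)/def2-SVP raises the barrier, counted from the reactant at its lowest located minimum, by 5.6 kcal/mol.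

Where does the step lead? The step has a reaction energy in electronic energy between the minima at the two ends of the path at B3LYP-D3(BJ)/def2-SVP in the gas phase that comes to -52.4 kcal/mol. The path also has a reaction energy in electronic energy between the minima at the two ends of the path at ωB97M-V/def2-TZVP//B3LYP-D3(BJ)/def2-SVP in the gas phase that comes to -47.8 kcal/mol.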